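`CO[C:3]1=[CH:8][CH:4]=[CH:9][C@@H:2]1[SiH3:6]>>CO[C:3]1([SiH3:6])[CH:8]=[CH:4][CH:9]=[CH:2]1`

`C[Si](C)(C)[C:3]1=[CH:8][CH:4]=[CH:9][C@@H:2]1[SiH3:6]>>C[Si](C)(C)[C:3]1([SiH3:6])[CH:8]=[CH:4][CH:9]=[CH:2]1`

One class holds both reactions shown: taken from left to right as drawn, either one is a [1,5]-sigmatropic shift of a silyl group around a cyclopentadiene ring.

The single change between the two structures is the group on C3: a methoxy group in the methoxy member, a trimethylsilyl group in the trimethylsilyl member. On the left-hand side of each reaction stands a ring of five carbons, C2, C3, C8, C4 and C9, with double bonds C3-C8 and C4-C9. C2 is the ring's one saturated carbon, and it carries a hydrogen and the plain silyl group, whose silicon is Si6. On the right-hand side stands an isomer in which C3 is the saturated carbon, carrying Si6 and the varied group, while C2 bears a hydrogen alone. The right-hand side has the new bond Si6-C3, and the bond Si6-C2 is lost. In the ring, C3-C8 drops to a single bond and C4-C9 drops to a single bond, while C8-C4 rises to a double bond and C2-C9 rises to a double bond. In both members the varied group is attached to C3 itself, an atom whose bonds change. On the left-hand side it stands next to C2, and on the right-hand side it shares C3 with Si6.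

Right-hand side less left-hand side, taken between the reactant and the product, each at its lowest located minimum: that is either member's reaction energy; the structures of reactants and products were optimised once, at B3LYP-D3(BJ)/def2-SVP, and both levels use them; what is compared throughout is the electronic reaction energy in the gas phase; a difference of 1.0 kcal/mol or less is too close to call; above that, the lower reaction energy is the more negative or less positive one.

For the reaction energy at B3LYP-D3(BJ)/def2-SVP the calculation returns 14.8 kcal/mol for the methoxy member and -3.8 kcal/mol for the trimethylsilyl member: a difference of 18.6 kcal/mol, and the trimethylsilyl member lies lower.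

At B3LYP-D3(BJ)/def2-TZVP, 14.1 kcal/mol is computed as the reaction energy of the methoxy member, -3.6 kcal/mol as that of the trimethylsilyl member; the two differ by 17.7 kcal/mol, with the trimethylsilyl member the lower.

The difference, the trimethylsilyl member's reaction energy less the methoxy member's, is what a formal exchange would cost or give: the trimethylsilyl member's reaction forwards together with the methoxy member's backwards.

As the level changes, the methoxy member's reaction energy shifts by -0.7 kcal/mol, the trimethylsilyl member's by +0.2 kcal/mol: the difference goes from -18.6 kcal/mol to -17.7 kcal/mol, a change of 0.9 kcal/mol.

Within the class (132 counted pairs from 107 reactions), one reaction energy shifts by 0.4 kcal/mol and a pair's difference by 0.4 kcal/mol (median sizes); in eight pairs out of ten the difference changes by 0.8 kcal/mol at most; a lower member is named at B3LYP-D3(BJ)/def2-SVP in 112 pairs; at B3LYP-D3(BJ)/def2-TZVP that member stays lower in 101, gives way in none, and the call is too close in 11; this pair is part of that count.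

Given a further pair from this class, carry the difference at B3LYP-D3(BJ)/def2-SVP over unchanged; eight times out of ten the difference at B3LYP-D3(BJ)/def2-TZVP lies within 0.8 kcal/mol of that; in 101 of the 112 ranked pairs the lower member stays the same; for a single reaction energy the median shift, 0.4 kcal/mol, is not above the 0.4 kcal/mol by which a difference changes; the 0.8 kcal/mol reflects how the differences scatter, not how accurate either level is.

For this pair the rule is off by 0.9 kcal/mol, a miss outside the 0.8 kcal/mol that covers eight pairs in ten; at B3LYP-D3(BJ)/def2-SVP as at B3LYP-D3(BJ)/def2-TZVP, the lower reaction energy belongs to the trimethylsilyl member.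

How often such an estimate holds was counted on some computed cases of the class; for further cases it may hold less often.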